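At the reactant end of the path lies `F[B:8](F)[CH2:4]/[CH:7]=[CH:3]/c1ccoc1`. Its boron atom B8 carries two fluorine atoms and one carbon, the methylene carbon C4. C4 is bonded to C7, and C7 is double-bonded to C3, which also bears a hydrogen and a ring. That ring has five members, four carbons and one oxygen, and it is attached through one of its carbons.

At the other end stands `F[B:8](F)[C@H:3](c1ccoc1)[CH:7]=[CH2:4]`. Here B8 is bonded to C3, and C3 bears the ring, a hydrogen and C7. C7 is double-bonded to C4, which is now a methylene end. C3 is a stereocentre in this drawing.

As drawn, from left to right, this step is a 1,3-borotropic shift of an allylboron compound.

Comparing the two drawings, B8-C3 forms and B8-C4 breaks, while C4-C7 rises to a double bond and C7-C3 drops to a single bond. The boron atom thus moves from one end of the three-carbon chain to the other, and the double bond shifts with it. What the drawings leave open is the energy of this change and the place of the transition state on the path.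

Throughout, the level is B3LYP-D3(BJ)/def2-SVP in the gas phase, the energies are given in electronic energy and a barrier is counted from the minimum at the reactant end of the path, unless something else is named. The bond orders are of Wiberg's kind, in the IAO basis.

The bonds to read along the path are those at the boron atom, B8-C3 and B8-C4. For this pair, 2% into the stretch of the path in which the bonds change, the electronic energy at B3LYP-D3(BJ)/def2-SVP in the gas phase stands at 12.8 kcal/mol above the minimum at the reactant end of the path; B8-C3 is 2.51 Å long (bond order 0.09), B8-C4 is 1.57 Å long (0.93).

How high is the barrier to this change? The calculation finds a barrier of 33.5 kcal/mol in electronic energy above the minimum at the reactant end of the path at B3LYP-D3(BJ)/def2-SVP in the gas phase. Beside it stands a barrier of 32.4 kcal/mol in electronic energy above the minimum at the reactant end of the path at ωB97M-V/def2-TZVP//B3LYP-D3(BJ)/def2-SVP in the gas phase.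

Where does the transition state lie? 57% of the stretch of the path in which the bonds change lies before the transition state. Judged by how far the bond changes have come at the transition state, 53% on average (under 40% early, over 60% late), the transition state is central; the per cent of the stretch says where it lies on the way, which is another measure. Along the path the bonds change in one stage.

What lengths and bond orders do B8-C3 and B8-C4 have at that transition state? 57% into the stretch of the path in which the bonds change, the electronic energy at B3LYP-D3(BJ)/def2-SVP in the gas phase stands at 33.5 kcal/mol above the minimum at the reactant end of the path; B8-C3 is 1.80 Å long (bond order 0.54), B8-C4 is 1.87 Å long (0.49).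

The atom to return to is B8, with C3 and C4 on either side of it. 96% into that stretch the energy stands at 17.0 kcal/mol; B8-C3 is 1.57 Å long (bond order 0.89), B8-C4 is 2.47 Å long (0.11).

At 96% of that stretch the path is not yet at its end: the energy there lies 9.9 kcal/mol above the minimum at the product end of the path. The step has a reaction energy of 7.1 kcal/mol in electronic energy between the minima at the two ends of the path at B3LYP-D3(BJ)/def2-SVP in the gas phase.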